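Start with what is drawn. The dipole `[CH2:4]=[N+:3]=[N-:7]` has a methylene end, C4, and a terminal nitrogen, N7, with N3 between them. The alkene `[CH2:1]=[C:9](CO)C(=O)OC` has an unsubstituted methylene end, C1, and an inner carbon, C9, that bears a methyl ester group and a hydroxymethyl group. C4-C9 forms and N7-C1 forms, and the product `COC(=O)[C:9]1(CO)[CH2:4][N:3]=[N:7][CH2:1]1` is a ring of five atoms in which C9 has four carbon neighbours.

The forecaster reasoned that both new bonds close in one step. It reasoned that additions of this dipole to an alkene bearing an ester are generally fast, and that the barrier should lie within the usual range for them. The forecaster thought that making a bond at the fully substituted C9 would carry a penalty, and that the ester would partly make up for it. It therefore expected a value in the upper part of that range. For the reaction energy, the forecaster argued that trading two pi bonds for two sigma bonds should release a lot of energy. It also thought that the loss of the dipole's own stabilisation and the cost of the ring would take something back.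

Before any energy, the convention: the level is ωB97M-V/def2-TZVP//B3LYP-D3(BJ)/def2-SVP in the gas phase and the energies are given in electronic energy, unless something else is named; a barrier is counted from the separated molecules. For the saddle point, the calculation finds a barrier in electronic energy above the separated molecules at ωB97M-V/def2-TZVP//B3LYP-D3(BJ)/def2-SVP in the gas phase that comes to 10.8 kcal/mol. On the height of the climb, the blind forecast of 14.0 kcal/mol for the barrier in electronic energy above the separated molecules at ωB97M-V/def2-TZVP//B3LYP-D3(BJ)/def2-SVP in the gas phase lies 3.2 kcal/mol over the calculated value. The ring closure comes with a -39.4 kcal/mol reaction energy in electronic energy between the separate, relaxed molecules of the two sides at ωB97M-V/def2-TZVP//B3LYP-D3(BJ)/def2-SVP in the gas phase. The blind forecast of -33.0 kcal/mol for the reaction energy in electronic energy between the separate, relaxed molecules of the two sides at ωB97M-V/def2-TZVP//B3LYP-D3(BJ)/def2-SVP in the gas phase lies 6.4 kcal/mol over the calculated value.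

That barrier is only one way to quote this saddle point. Zero-point energy is the vibrational energy that a molecule keeps even in its lowest state. With it included, the same climb appears as a barrier in electronic energy with zero-point energy above the separated molecules at ωB97M-V/def2-TZVP//B3LYP-D3(BJ)/def2-SVP in the gas phase that comes to 12.8 kcal/mol. The enthalpy version is a barrier in enthalpy above the separated molecules at ωB97M-V/def2-TZVP//B3LYP-D3(BJ)/def2-SVP in the gas phase that comes to 11.8 kcal/mol. Next in line is a barrier in free energy (harmonic, 1 atm) above the separated molecules at ωB97M-V/def2-TZVP//B3LYP-D3(BJ)/def2-SVP in the gas phase that comes to 25.0 kcal/mol. Treating the soft vibrations separately leaves a barrier in free energy (low modes after Grimme, 1 atm) above the separated molecules at ωB97M-V/def2-TZVP//B3LYP-D3(BJ)/def2-SVP in the gas phase that comes to 25.1 kcal/mol. Changing the standard state gives a barrier in free energy (low modes after Grimme, 1 M) above the separated molecules at ωB97M-V/def2-TZVP//B3LYP-D3(BJ)/def2-SVP in the gas phase that comes to 23.2 kcal/mol.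

The other choice is the starting point of the count. The two partners can form a complex on the way to the saddle point, and from there the optimised structures yield a barrier in electronic energy above the complex of the two partners at ωB97M-V/def2-TZVP//B3LYP-D3(BJ)/def2-SVP in the gas phase that comes to 15.9 kcal/mol.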